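A: Look at what sits on the reacting atoms in `C=C(C(C)=O)/[CH:6]=[CH:9]\[CH:5]=[CH:8]/[CH3:4]>>C=C(C(C)=O)[CH2:6]/[CH:9]=[CH:5]\[CH:8]=[CH2:4]`. C4 is a methyl carbon at one end of the chain; it holds H4 and is bonded to C8. C6 stands at the other end of the chain, and it carries a carbon with a methylene group and an acetyl group on it.

B: And what lies between those two ends?

A: C8 is doubly bonded to C5, C5 is singly bonded to C9, and C9 is doubly bonded to C6. On the product side the former H4 sits on C6, so H4-C4 breaks and H4-C6 forms. C4-C8 rises to a double bond, and C5-C9 rises to a double bond. C8-C5 drops to a single bond, and C9-C6 drops to a single bond.

B: What class does that make it?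

A: The step drawn here, read from left to right, is a [1,5]-sigmatropic hydrogen shift.

B: Where do the structures come from?

A: The saddle point and the minima on both sides were optimised at B3LYP-D3(BJ)/def2-SVP. Every other level here is a single point on those geometries.

B: Two questions are open, then. How high is the saddle point at the level of the geometry, and what barrier does each other level give on the same structures?

A: For the energies, what follows is electronic energy at B3LYP-D3(BJ)/def2-SVP in the gas phase, with each barrier counted from the reactant at its lowest located minimum, wherever nothing else is named. The calculation finds a barrier of 36.1 kcal/mol in electronic energy above the reactant at its lowest located minimum at B3LYP-D3(BJ)/def2-SVP in the gas phase.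

B: What about the level that shares its functional and changes only the basis set?

A: That single point gives a barrier of 37.8 kcal/mol in electronic energy above the reactant at its lowest located minimum at B3LYP-D3(BJ)/6-31G(d)//B3LYP-D3(BJ)/def2-SVP in the gas phase.

B: And the two levels with other functionals?

A: Next comes a barrier of 38.9 kcal/mol in electronic energy above the reactant at its lowest located minimum at M06-2X/def2-TZVP//B3LYP-D3(BJ)/def2-SVP in the gas phase. The remaining single point brings a barrier of 39.2 kcal/mol in electronic energy above the reactant at its lowest located minimum at ωB97X-D/def2-TZVP//B3LYP-D3(BJ)/def2-SVP in the gas phase.

B: Now the reaction energies, in the same order of levels.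

A: The level of the geometry has a reaction energy that comes to 2.3 kcal/mol in electronic energy between the reactant and the product, each at its lowest located minimum at B3LYP-D3(BJ)/def2-SVP in the gas phase. The next single point has a reaction energy that comes to 2.9 kcal/mol in electronic energy between the reactant and the product, each at its lowest located minimum at B3LYP-D3(BJ)/6-31G(d)//B3LYP-D3(BJ)/def2-SVP in the gas phase. Then stands a reaction energy that comes to 1.2 kcal/mol in electronic energy between the reactant and the product, each at its lowest located minimum at M06-2X/def2-TZVP//B3LYP-D3(BJ)/def2-SVP in the gas phase. The series closes with a reaction energy that comes to 1.5 kcal/mol in electronic energy between the reactant and the product, each at its lowest located minimum at ωB97X-D/def2-TZVP//B3LYP-D3(BJ)/def2-SVP in the gas phase.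

B: Back to the barrier. What is the shift for each level against the level of the geometry, beginning with the change of basis set?

A: In electronic energy in the gas phase, the change from B3LYP-D3(BJ)/def2-SVP to B3LYP-D3(BJ)/6-31G(d)//B3LYP-D3(BJ)/def2-SVP raises the barrier, counted from the reactant at its lowest located minimum, by 1.7 kcal/mol.

B: And for the next level?

A: In electronic energy in the gas phase, the change from B3LYP-D3(BJ)/def2-SVP to M06-2X/def2-TZVP//B3LYP-D3(BJ)/def2-SVP raises the barrier, counted from the reactant at its lowest located minimum, by 2.8 kcal/mol.

B: And for the remaining one?

A: In electronic energy in the gas phase, the change from B3LYP-D3(BJ)/def2-SVP to ωB97X-D/def2-TZVP//B3LYP-D3(BJ)/def2-SVP raises the barrier, counted from the reactant at its lowest located minimum, by 3.1 kcal/mol.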